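`C/[N+:5]([CH2-:8])=[CH:9]/C#N.CC(=O)O[CH:1]=[CH2:2]`

Let us write up the bonds that have to be made, by their labels. C9-C1 forms and C8-C2 forms; these are the two new carbon-carbon bonds, and as drawn nothing breaks. The whole change on the board is `C/[N+:5]([CH2-:8])=[CH:9]/C#N.CC(=O)O[CH:1]=[CH2:2]>>CC(=O)O[C@@H:1]1[C@@H:9](C#N)[N:5](C)[CH2:8][CH2:2]1`.

Now the two partners. The one on the left is `C/[N+:5]([CH2-:8])=[CH:9]/C#N`. Its nitrogen N5 carries a methyl group and the formal positive charge, C8 is the methylene end with the formal negative charge, and C9 bears a hydrogen and the cyano group. So the reacting unit is three atoms long, C8, N5, C9, with a carbon at each end. The other partner is `CC(=O)O[CH:1]=[CH2:2]`, vinyl acetate. C1 is the alkene carbon that bears the acetoxy oxygen, and C2 is the unsubstituted methylene end.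

In the product `CC(=O)O[C@@H:1]1[C@@H:9](C#N)[N:5](C)[CH2:8][CH2:2]1` we trace the ring: C1, C9, N5, C8, C2 and back to C1. That is a five-membered ring, a pyrrolidine, with the cyano group on C9 next to the acetoxy group on C1. C1-C2 drops to a single bond, and so does N5-C9. In the calculation the transition state has the endo shape.

What is open? We write the questions beside the drawing. Where on the path does the transition state lie? How high is it above the starting point? And where do the two pairs of carbon atoms stand at each place we stop?

We need two conventions. For the bonds, the charges are IAO charges and the bond orders are of Wiberg's kind, in the IAO basis. For the energies, what follows is electronic energy at B3LYP-D3(BJ)/def2-SVP in the gas phase wherever nothing else is named, with each barrier counted from the complex of the two partners.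

We start at the reactant end and look at the two gaps between the partners, the one at the cyano-bearing carbon and the one at the methylene end. In the calculation, at 24% of the stretch of the path in which the bonds change the electronic energy at B3LYP-D3(BJ)/def2-SVP in the gas phase is 6.2 kcal/mol above the complex of the two partners, with C9-C1 at 2.67 Å (bond order 0.13), C8-C2 at 2.42 Å (0.20).

Next we ask for the top of the profile. According to the computed path, the transition state lies at 37% of the stretch of the path in which the bonds change. Measured on the bonds themselves, judged by how far the bond changes have come, the transition state is early. The same two distances are what we look at there: at 37% of the stretch of the path in which the bonds change the electronic energy at B3LYP-D3(BJ)/def2-SVP in the gas phase is 7.7 kcal/mol above the complex of the two partners, with C9-C1 at 2.53 Å (bond order 0.23), C8-C2 at 2.23 Å (0.36).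

How high is that as a barrier? The climb comes out as a 7.7 kcal/mol barrier in electronic energy above the complex of the two partners at B3LYP-D3(BJ)/def2-SVP in the gas phase. On the same geometries, a second functional returns a 10.4 kcal/mol barrier in electronic energy above the complex of the two partners at ωB97M-V/def2-TZVP//B3LYP-D3(BJ)/def2-SVP in the gas phase.

Past the top, do we meet a second rise or a resting place? For the profile as a whole, the path has a single stage. How the two new bonds are spread over that path is our remaining question. For the bond at the methylene ends, C8-C2 is half changed at 46% of the stretch of the path in which the bonds change. For the bond between the two substituted carbons, C9-C1 is half changed at 59% of that stretch.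

Finally we go to the product end and look once again at both new ring bonds and at the energy of the closing ring, where at 98% of the stretch of the path in which the bonds change the electronic energy at B3LYP-D3(BJ)/def2-SVP in the gas phase is 33.5 kcal/mol below the complex of the two partners, with C9-C1 at 1.75 Å (bond order 0.84), C8-C2 at 1.57 Å (0.97).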